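The ketene `C[CH:3]=[C:6]=O` carries a methyl group and a hydrogen on C3, and C3 is double-bonded to C6, which carries the oxygen. The ketene `CC(C)[CH:4]=[C:1]=O` carries an isopropyl group and a hydrogen on C4, and C4 is double-bonded to C1, which carries its oxygen. The step drawn here, read from left to right, is a [2+2] cycloaddition of two ketenes to a cyclobutane-1,3-dione. C3-C1 and C6-C4 form, while C3-C6 and C4-C1 each drop to a single bond. The drawn product is a four-membered ring with two carbonyl groups, its two other ring carbons bearing the methyl and the isopropyl group.

From the structures one would expect the terminal carbon of each ketene to act as the nucleophile and the central carbon of the other as the electrophile. The forecaster reasoned that the alkyl groups on C3 and C4 would raise the nucleophilicity of those carbons and slightly lower the electrophilicity of the cumulene. The isopropyl group was thought to add some hindrance at the C4 end. The forecaster concluded that the barrier would lie above that of very polar ketene-imine pairings and below that of a thermal four-membered closure of ordinary alkenes. The forecaster argued that two cumulated double bonds would be traded for two new carbon-carbon single bonds and two ordinary ketone carbonyls. It reasoned that the small ring would offset part of that gain. The step should then be clearly exothermic on the electronic surface.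

What follows is electronic energy at ωB97M-V/def2-TZVP on geometries from B3LYP-D3(BJ)/def2-SVP in the gas phase wherever nothing else is named, with each barrier counted from the separated molecules. Now the height of the saddle point. The calculation assigns the step a barrier of 18.4 kcal/mol in electronic energy above the separated molecules at ωB97M-V/def2-TZVP//B3LYP-D3(BJ)/def2-SVP in the gas phase. The blind forecast of 28.0 kcal/mol for the barrier in electronic energy above the separated molecules at ωB97M-V/def2-TZVP//B3LYP-D3(BJ)/def2-SVP in the gas phase lies 9.6 kcal/mol over the calculated value. The cyclobutane-1,3-dione itself comes with a reaction energy of -29.8 kcal/mol in electronic energy between the separate, relaxed molecules of the two sides at ωB97M-V/def2-TZVP//B3LYP-D3(BJ)/def2-SVP in the gas phase. The blind forecast of -27.0 kcal/mol for the reaction energy in electronic energy between the separate, relaxed molecules of the two sides at ωB97M-V/def2-TZVP//B3LYP-D3(BJ)/def2-SVP in the gas phase lies 2.8 kcal/mol over the calculated value.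

One saddle point can be quoted as several different numbers, all correct, and the first variation is the level of theory on unchanged structures. On the geometries optimised at B3LYP-D3(BJ)/def2-SVP, the saddle point's and those of the minima on both sides, the barrier in electronic energy above the separated molecules in the gas phase comes to 14.6 kcal/mol at B3LYP-D3(BJ)/def2-SVP, 18.2 kcal/mol at M06-2X/6-311+G(d,p), 17.3 kcal/mol at ωB97X-D/6-311+G(d,p), 16.8 kcal/mol at ωB97X-D/def2-SVP and 18.4 kcal/mol at ωB97M-V/def2-TZVP. Three of these levels can be set against the level that supplied the geometries. In electronic energy in the gas phase, the change from B3LYP-D3(BJ)/def2-SVP to M06-2X/6-311+G(d,p)//B3LYP-D3(BJ)/def2-SVP raises the barrier, counted from the separated molecules, by 3.6 kcal/mol. Next in line, in electronic energy in the gas phase, the change from B3LYP-D3(BJ)/def2-SVP to ωB97X-D/6-311+G(d,p)//B3LYP-D3(BJ)/def2-SVP raises the barrier, counted from the separated molecules, by 2.7 kcal/mol. Likewise, in electronic energy in the gas phase, the change from B3LYP-D3(BJ)/def2-SVP to ωB97X-D/def2-SVP//B3LYP-D3(BJ)/def2-SVP raises the barrier, counted from the separated molecules, by 2.2 kcal/mol.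

The last variation is the medium, taken one solvent at a time. Going from the gas phase to a conductor-like polarizable continuum model of acetonitrile at B3LYP-D3(BJ)/def2-SVP, in electronic energy, lowers the barrier, counted from the separated molecules, by 5.8 kcal/mol. Alongside it, going from the gas phase to the SMD (solvation model based on density) continuum model of acetonitrile at B3LYP-D3(BJ)/def2-SVP, in electronic energy, lowers the barrier, counted from the separated molecules, by 5.8 kcal/mol. The other solvent comes next. Going from the gas phase to a conductor-like polarizable continuum model of toluene at B3LYP-D3(BJ)/def2-SVP, in electronic energy, lowers the barrier, counted from the separated molecules, by 3.0 kcal/mol. Beside that, going from the gas phase to the SMD (solvation model based on density) continuum model of toluene at B3LYP-D3(BJ)/def2-SVP, in electronic energy, lowers the barrier, counted from the separated molecules, by 2.2 kcal/mol.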